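A: Read the two reactants as drawn, `C[C:3](=O)[C:4](=O)/[CH:6]=[CH:7]\N` and `C[C:3](=O)[C:4](=O)/[CH:6]=[CH:7]\C`. Each has an acetyl group whose carbonyl carbon is C3, bonded to a second carbonyl carbon, C4. C4 is bonded to C6, and C6 is doubly bonded to C7.

B: And the one change?

A: The group on C7, an amino group in one member and a methyl group in the other. Everything else is the same.

B: Which bonds must change?

A: Set reactant and product side by side, as in `C[C:3](=O)[C:4](=O)/[CH:6]=[CH:7]\N>>C[C:3](=O)[CH:7](N)[CH:6]=[C:4]=O`. C3-C7 forms and C4-C3 breaks. C4-C6 rises to a double bond, C6-C7 drops to a single bond, and C4 is the central carbon of a ketene in the product. The reacting atoms C3, C4, C6 and C7 make a ring of four atoms at the saddle point.

B: So the varied group stands on an atom that receives a new bond. What would one expect from that?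

A: The forecaster pictured a strongly polarised transition state. It reasoned that the three-carbon fragment would carry an electron deficit, mostly at C7. The forecaster argued that the nitrogen lone pair could feed that deficit directly, while the methyl group was thought to offer only weak donation.

B: The amino reactant is a push-pull system. Was that weighed?

A: The forecaster reasoned that this stabilisation of the reactant would be partly given up as C7 pyramidalises. It expected that loss to be smaller than the gain at the transition state. The amino member should therefore have had the lower barrier by a moderate margin.

B: Then the energies, with their convention.

A: For everything below, barriers are counted from the reactant as the data set optimised it on its own; unless something else is named they are given in electronic energy, in the gas phase, at B3LYP-D3/TZVP. The energies are the RGD1 data set's own, at B3LYP-D3/TZVP; the set assigned each saddle point to its reaction with a trained classifier and reports no path followed from any of them at a DFT level; bond orders and charges are ours, at B3LYP-D3(BJ)/def2-SVP on the data set's geometries. Between the two members, the barrier in electronic energy at B3LYP-D3/TZVP in the gas phase (above the reactant as the data set optimised it on its own) of the amino member lies 15.4 kcal/mol above that of the methyl member.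

B: And the verdict on which member?

A: On the direction: the blind forecast that the amino member would have the lower barrier does not hold: the barrier in electronic energy at B3LYP-D3/TZVP in the gas phase (above the reactant as the data set optimised it on its own) for the methyl member, 74.9 kcal/mol, is lower than that for the amino member, 90.3 kcal/mol. On the size of the gap: the blind forecast of 6.0 kcal/mol for the gap by which the amino member would lie below the other, both barriers taken in electronic energy at B3LYP-D3/TZVP in the gas phase (above the reactant as the data set optimised it on its own), came out 21.4 kcal/mol too large.

B: What do the two saddle points look like?

A: A word on the quantities: the charges are IAO charges and the bond orders are of Wiberg's kind, in the IAO basis, at B3LYP-D3(BJ)/def2-SVP on the data set's geometries. On the two changing bonds: at the transition state of the amino member, C4-C3 is further along than C3-C7, and C4-C3 is further along than C3-C7 at the transition state of the methyl member. By the calculation, the transition state is central in both members, and the two members are about the same in the share of its change in bond order that C3-C7 has made, the share of its change in bond order that C4-C3 has made, the charge on C3 and the charge on C4, all at the transition state.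

B: What about C7 itself, where the deficit was placed?

A: The calculation finds that the charge on C7 at the transition state of the methyl member, -0.21 e, is more negative than that at the transition state of the amino member, -0.12 e. Both charges are negative, so by this measure the forecast of an electron deficit at C7 does not hold.

B: And the product side?

A: By the calculation, the reaction energy in electronic energy at B3LYP-D3/TZVP in the gas phase (between the molecules of the two sides, each as the data set optimised it on its own) for the amino member, 20.7 kcal/mol, is higher than that for the methyl member, 2.5 kcal/mol.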